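A: The bonds at stake in `C[C:6]#[N+:1][N-:3]/[CH:2]=[C:4](/C1CCC1)[CH3:7]>>C/[CH:6]=[N:1]/[N:3]=[CH:2]\[C:4](C1CCC1)=[CH2:7]` are H7-C7, which breaks, and H7-C6, which forms. The step drawn here, read from left to right, is a [1,6] shift of hydrogen from a methyl group, cis to the dipole on the far carbon of the vinyl group, to the nitrile carbon of an N-vinyl nitrile imine, giving an azine. This shift is one of two rival steps of this nitrile imine, and this calculation does not show it to beat the other, ring closure to a 4H-pyrazole.

B: What else changes in the drawing?

A: C7-C4 rises to a double bond, C4-C2 drops to a single bond and C2-N3 rises to a double bond. N1-C6 is drawn triple on the left and double on the right. The formal charges, plus on N1 and minus on N3, are gone in the product.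

B: And the neighbours of the reacting atoms?

A: C7 is a methyl carbon on C4, and C4 also carries the cyclobutyl group, a ring of four carbons. C6 bears a methyl group of its own, and C2 holds one hydrogen.

B: So the hydrogen travels from C7 to C6, across a chain that runs through C4, C2, N3 and N1. Where does it stand at the saddle point?

A: The optimised structure has H7-C6 at 1.37 Å and H7-C7 at 1.35 Å at the transition state, along with a single imaginary frequency of 1291i cm-1. The two ends of the path have H7-C7 measuring 1.11 Å at the reactant end of the path and H7-C6 measuring 1.10 Å at the product end of the path.

B: Take the bond orders next: the bond orders are of Wiberg's kind, in the IAO basis and the charges are IAO charges, at B3LYP-D3(BJ)/def2-SVP. How far has each of the two come at the saddle point?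

A: H7-C6 stands at 47% of its change in bond order at the transition state, and H7-C7 stands at 48% of its change in bond order. At the transition state, H7-C7 and H7-C6 are about equally far along, and this is a central transition state. Along the path the bonds change in one stage.

B: How is the stretching divided in the imaginary mode?

A: H7-C6 makes up 48% of the stretching of the two forming and breaking bonds in the imaginary mode, and H7-C7 makes up 52% of the stretching of the two forming and breaking bonds in the imaginary mode.

B: Does H7 change its charge on the way to the saddle point?

A: H7 starts with a charge of 0.13 e on H7 at the reactant end of the path and then has a charge of 0.12 e on H7 at the transition state.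

B: How high is the climb, and where does the step end?

A: Here the level is ωB97X-D/def2-SVP//B3LYP-D3(BJ)/def2-SVP in the gas phase, energies are told in electronic energy and a barrier is measured from the minimum at the reactant end of the path, save where something else is named. The calculation gives a barrier that comes to 21.9 kcal/mol in electronic energy above the minimum at the reactant end of the path at ωB97X-D/def2-SVP//B3LYP-D3(BJ)/def2-SVP in the gas phase. The step ends with a reaction energy that comes to -24.0 kcal/mol in electronic energy between the minima at the two ends of the path at ωB97X-D/def2-SVP//B3LYP-D3(BJ)/def2-SVP in the gas phase.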